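The first thought on seeing these structures concerns the ring, benzenoid on the left and a cyclohexadienone on the right: `C([C@@]1(c2cc(Cl)[c:7]([O:4][CH2:3][CH:9]=[CH2:2])[cH:6][c:8]2NC(O1)=O)C(F)(F)F)#CC1CC1>>[C:8]12[C@H:6]([C:7](C(=CC=1[C@](OC(=O)N2)(C#CC1CC1)C(F)(F)F)Cl)=[O:4])[CH2:2][CH:9]=[CH2:3]`. In kind, the step is the Claisen rearrangement of an allyl aryl ether. In the reactant, O4 joins the ring carbon C7 to the allyl unit of C3, C9 and C2, with the double bond between C9 and C2. C6 is the ring carbon next to C7 and bears a hydrogen, and its other ring neighbour is C8, which carries the carbamate nitrogen. A cyclic carbamate is fused to the ring at C8, and its saturated carbon carries the trifluoromethyl group and an alkynyl group with a cyclopropyl end. C3-O4 breaks and C2-C6 forms in the same step. O4-C7 becomes double, C9-C3 becomes double, and C2-C9 falls to a single bond. In the product, C6 carries a hydrogen and the allyl group, and C7-C6 and C6-C8 are single bonds.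

The forecaster reasoned that the step would cost the ring its benzene character. It concluded that this loss would be paid for in a barrier typical of simple allyl aryl ethers in the gas phase. The carbamate nitrogen should donate into C6 and make it a slightly better partner for the allyl terminus. The chlorine should slightly weaken the ether bond. The forecaster judged that the trifluoromethyl and alkynyl groups would act only by weak induction. It inferred a small net lowering from the parent value. The forecaster pictured the transition state as an allyl fragment held between a phenoxy-like oxygen and the ring carbon. It reasoned that carbon-oxygen cleavage would outrun bond making. The ether bond should be stretched beyond its normal length. The forecaster assumed that the forming carbon-carbon bond would remain long.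

Energies and geometries were obtained with a neural network potential named OrbMol v2. Barriers start from the starting minimum, as gas-phase electronic energy. The calculation assigns the step a barrier of 34.1 kcal/mol; the blind guess of 35.5 kcal/mol for the barrier came out 1.4 kcal/mol too high. On the product side stands a 6.2 kcal/mol reaction energy between the minima at either end. The path was traced from a single starting conformer.

The Wiberg bond orders stem from GFN2-xTB. Around the ring, the saddle point shows a bond order of 1.20 for C7-C6 in the transition state and a bond order of 1.21 for C6-C8, beside a bond order of 1.45 for O4-C7. In the allyl unit, the same structure has a bond order of 1.47 for C9-C3 and a bond order of 1.46 for C2-C9. The bonds that break and form carry a bond order of 0.32 for C3-O4 and a bond order of 0.35 for C2-C6.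

Now the ether bond. The reactant has C3-O4 measuring 1.44 Å at the reactant end. The saddle point has a C3-O4 separation of 2.06 Å in the transition state, and the guess of 2.18 Å for C3-O4 was 0.12 Å too long. The new carbon-carbon bond comes next. The product has a C2-C6 separation of 1.56 Å in the path's last minimum. In the saddle point structure stands C2-C6 at 2.16 Å at the saddle; the guess of 2.35 Å for C2-C6 ended up 0.19 Å too long. The potential mimics ωB97M-V in def2-TZVPD. A shift fitted to DFT on like steps lowered the energy of the saddle point by three tenths of a kcal/mol.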